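`C1CCC([C@@H:1]([CH:9]=[CH2:3])[S:7][C:8]#[N:6])C1`

Start with the ring of six reacting atoms at the saddle point: C1, C9, C3, N6, C8 and S7. You can find all six in the drawing: `C1CCC([C@@H:1]([CH:9]=[CH2:3])[S:7][C:8]#[N:6])C1>>C1CCC(/[CH:1]=[CH:9]/[CH2:3][N:6]=[C:8]=[S:7])C1`. What do you see on the left? C1 carries the cyclopentyl group, the vinyl unit C9 and C3, and the sulfur S7, and S7 holds the cyano group through C8. Which bonds must change? Read across the arrow: N6-C3 forms, and S7-C1 breaks. C9-C3 drops to a single bond, C1-C9 rises to a double bond, and C8-S7 rises to a double bond. N6-C8 is drawn triple on the left and double on the right. The step drawn here, read from left to right, is a [3,3]-sigmatropic rearrangement of an allylic cyanate or thiocyanate to an isocyanate or isothiocyanate.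

The saddle point and the minima on both sides were optimised at B3LYP-D3(BJ)/def2-SVP in the gas phase, and every other level here is a single point on those geometries. What barrier does the geometry's own level give? What do the other levels give on the same structures? And how far does each number lie from the first?

Before any energy, one convention: read every energy as electronic energy at B3LYP-D3(BJ)/def2-SVP in the gas phase unless the sentence names something else, and every barrier as measured from the reactant at its lowest located minimum. The geometry's own level has a barrier above the reactant at its lowest located minimum, in electronic energy at B3LYP-D3(BJ)/def2-SVP in the gas phase that comes to 16.3 kcal/mol. Keep the basis set, take another functional, and you have a barrier above the reactant at its lowest located minimum, in electronic energy at PBE0-D3(BJ)/def2-SVP//B3LYP-D3(BJ)/def2-SVP in the gas phase that comes to 19.6 kcal/mol. Now change both functional and basis set: the calculation arrives at a barrier above the reactant at its lowest located minimum, in electronic energy at M06-2X/6-31G(d)//B3LYP-D3(BJ)/def2-SVP in the gas phase that comes to 22.8 kcal/mol. Two levels remain, and they share one basis set. The first of this pair yields a barrier above the reactant at its lowest located minimum, in electronic energy at ωB97X-D/def2-TZVP//B3LYP-D3(BJ)/def2-SVP in the gas phase that comes to 24.4 kcal/mol. Its partner yields a barrier above the reactant at its lowest located minimum, in electronic energy at ωB97M-V/def2-TZVP//B3LYP-D3(BJ)/def2-SVP in the gas phase that comes to 24.8 kcal/mol.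

What about the far end of the path, the product? Take the levels in the same order. You begin with a -12.3 kcal/mol reaction energy between the reactant and the product, each at its lowest located minimum, in electronic energy at B3LYP-D3(BJ)/def2-SVP in the gas phase. Beside it stands a -13.8 kcal/mol reaction energy between the reactant and the product, each at its lowest located minimum, in electronic energy at PBE0-D3(BJ)/def2-SVP//B3LYP-D3(BJ)/def2-SVP in the gas phase. The third entry is a -7.9 kcal/mol reaction energy between the reactant and the product, each at its lowest located minimum, in electronic energy at M06-2X/6-31G(d)//B3LYP-D3(BJ)/def2-SVP in the gas phase. The pair with the shared basis set brings a -8.0 kcal/mol reaction energy between the reactant and the product, each at its lowest located minimum, in electronic energy at ωB97X-D/def2-TZVP//B3LYP-D3(BJ)/def2-SVP in the gas phase. Its last member brings a -4.4 kcal/mol reaction energy between the reactant and the product, each at its lowest located minimum, in electronic energy at ωB97M-V/def2-TZVP//B3LYP-D3(BJ)/def2-SVP in the gas phase.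

Now return to the barriers and answer the last question, level by level. With B3LYP-D3(BJ)/def2-SVP as the reference, PBE0-D3(BJ)/def2-SVP//B3LYP-D3(BJ)/def2-SVP gives a barrier, counted from the reactant at its lowest located minimum, that is 3.3 kcal/mol higher, in electronic energy in the gas phase. Next in the sequence, with B3LYP-D3(BJ)/def2-SVP as the reference, M06-2X/6-31G(d)//B3LYP-D3(BJ)/def2-SVP gives a barrier, counted from the reactant at its lowest located minimum, that is 6.5 kcal/mol higher, in electronic energy in the gas phase. Turning to the pair, with B3LYP-D3(BJ)/def2-SVP as the reference, ωB97X-D/def2-TZVP//B3LYP-D3(BJ)/def2-SVP gives a barrier, counted from the reactant at its lowest located minimum, that is 8.1 kcal/mol higher, in electronic energy in the gas phase. And for the final level, with B3LYP-D3(BJ)/def2-SVP as the reference, ωB97M-V/def2-TZVP//B3LYP-D3(BJ)/def2-SVP gives a barrier, counted from the reactant at its lowest located minimum, that is 8.5 kcal/mol higher, in electronic energy in the gas phase.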